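What, if anything, separates the endo path from the exo path when both join the same two molecules through the same bonds? To answer that, start from what is drawn: `C1C[C:2](=[CH2:1])[C:6]1=[CH2:4].Fc1cc(F)cc([CH:3]=[O:9])c1>>Fc1cc(F)cc([C@@H:3]2[CH2:4][C:6]3=[C:2](CC3)[CH2:1][O:9]2)c1`. The diene `C1C[C:2](=[CH2:1])[C:6]1=[CH2:4]` is a four-membered ring with two methylene groups on neighbouring ring carbons: C1 hangs on C2 and C4 hangs on C6. The aldehyde `Fc1cc(F)cc([CH:3]=[O:9])c1` brings the carbonyl atoms C3 and O9, with C3 attached to a benzene ring bearing two fluorine atoms.

Reading the two sides of the arrow, two bonds form: C4-C3 forms between a methylene end and the carbonyl carbon, and C1-O9 forms between the other methylene end and the oxygen. C3-O9 drops to a single bond. C2-C1 drops to a single bond, C4-C6 drops to a single bond, and C6-C2 rises to a double bond. The new ring in `Fc1cc(F)cc([C@@H:3]2[CH2:4][C:6]3=[C:2](CC3)[CH2:1][O:9]2)c1` holds six atoms: C3, C4, C6, C2, C1 and O9. These changes belong to both paths, and the product as drawn is one and the same. What differs is the name: at each transition state the reacting atoms form a ring of six atoms, once endo and once exo.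

What has to be known, then? How long are the forming bonds at each saddle point? Does one of them run ahead of the other? How high does each barrier stand above the common zero? And which distance goes with which barrier?

Distances come first, being the plainest thing a saddle point offers. The optimised endo structure has lengths of 2.00 Å for C4-C3 and 2.00 Å for C1-O9 at the endo transition state. The exo structure, for its part, has lengths of 2.07 Å for C4-C3 and 1.93 Å for C1-O9 at the exo transition state. A distance is one thing, progress along a bond another, and progress asks for a bond order. Here the bond orders are of Wiberg's kind, in the IAO basis, at B3LYP-D3(BJ)/def2-SVP. Take the exo path: does one of its two new bonds run ahead? On that measure, at the exo transition state, C4-C3 and C1-O9 are about equally far along. And across the pair? The two paths are about the same in the share of its change in bond order that C4-C3 has made and the share of its change in bond order that C1-O9 has made, all at the transition state. Where on the reaction path do these saddle points stand? The transition state is central in both paths.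

Energies have to come in now, and with them the terms on which they are quoted: unless the sentence names something else, read every energy as electronic energy at ωB97M-V/def2-TZVP on geometries from B3LYP-D3(BJ)/def2-SVP in the gas phase and every barrier as measured from the separated molecules. Does the product side tell the paths apart? The reaction energy in electronic energy between the separate, relaxed molecules of the two sides at ωB97M-V/def2-TZVP//B3LYP-D3(BJ)/def2-SVP in the gas phase on the endo path, -21.9 kcal/mol, and that on the exo path, -21.9 kcal/mol, are about the same. Next comes the height of the two barriers from the common zero. In the calculation, from the endo path to the exo path the barrier in electronic energy above the separated molecules at ωB97M-V/def2-TZVP//B3LYP-D3(BJ)/def2-SVP in the gas phase goes up by 2.7 kcal/mol, from 22.6 kcal/mol to 25.3 kcal/mol. With those two figures standing, the endo path is favoured over the exo path, of the paths computed. A sceptic also asks for a second energy on the same two saddle points, and there the barrier in electronic energy above the separated molecules at B3LYP-D3(BJ)/def2-SVP in the gas phase on the endo path, 17.8 kcal/mol, is lower than that on the exo path, 20.4 kcal/mol.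

A gap in energy still leaves open where the two structures part. Look at the atoms of the closing ring. At the oxygen end, C1-O9 at the endo transition state, 2.00 Å, is longer than that bond at the exo transition state, 1.93 Å. At the carbon end, C4-C3 at the exo transition state, 2.07 Å, is longer than that bond at the endo transition state, 2.00 Å. Does the barrier go along with the C4-C3 distance at the transition state? In this pair the lower barrier in electronic energy above the separated molecules at ωB97M-V/def2-TZVP//B3LYP-D3(BJ)/def2-SVP in the gas phase goes with the shorter C4-C3 distance at the transition state.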